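`C[C:7](=O)[O:8]/[CH:1]=[CH:6]\[CH:3]=[N:5]\Cc1ccccc1>>C[C:7](=O)[N:5](Cc1ccccc1)/[CH:3]=[CH:6]\[CH:1]=[O:8]`

`COc1cccc(/[N:5]=[CH:3]/[CH:6]=[CH:1]\[O:8][C:7](C)=O)c1>>COc1cccc([N:5](/[CH:3]=[CH:6]\[CH:1]=[O:8])[C:7](C)=O)c1`

The pair shown is made of two reactions of a single class: from left to right as drawn, a 1,5-shift of an acyl group from oxygen to nitrogen each time.

Both members have an acetyl group, with C7 as its carbonyl carbon, and an open chain that runs O8, C1, C6, C3, N5. On the left-hand side of each reaction, the acetyl group sits on O8, making that end of the chain an ester. C1 and C6 share a double bond, and the other end of the chain is an imine, with N5 double-bonded to C3. On the right-hand side, the acetyl group sits on N5, making that end an amide, and the oxygen end is an aldehyde. The right-hand side has a new bond, N5-C7, and O8-C7 is gone. Along the chain, C3-C6 rises to a double bond and C1-O8 rises to a double bond, while N5-C3 drops to a single bond and C6-C1 drops to a single bond.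

The one group that is changed is the group on N5, an atom whose bonds change, and it sits on N5 on both sides of each reaction. In the benzyl member, a methylene carbon stands on N5, with the phenyl ring further off on that carbon. In the 3-methoxyphenyl member, a ring carbon stands directly on N5, and the methoxy group sits further off on that ring, meta to N5.

Two reaction energies within 1.0 kcal/mol of each other are too close to call; otherwise the more negative one is named as the lower; the level B3LYP-D3(BJ)/def2-SVP and the gas phase are common to the four reaction energies; for both members the reaction energy is taken between the reactant and the product, each at its lowest located minimum, right-hand side less left-hand side; the same structures, optimised at B3LYP-D3(BJ)/def2-SVP, are used for both kinds of energy, and the harmonic frequencies come from that level; free energy is meant at 298.15 K, with each molecule as an ideal gas at 1 atm.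

In electronic energy, -8.5 kcal/mol is computed as the reaction energy of the benzyl member, -2.6 kcal/mol as that of the 3-methoxyphenyl member; the benzyl member's reaction energy is the lower of the two, by 5.9 kcal/mol.

The benzyl member has a reaction energy of -5.9 kcal/mol in free energy, the 3-methoxyphenyl member one of -1.8 kcal/mol: the benzyl member is lower in reaction energy by 4.1 kcal/mol.

On paper, the 3-methoxyphenyl member's reaction forwards and the benzyl member's backwards add up to an exchange, whose energy is the 3-methoxyphenyl member's reaction energy less the benzyl member's.

As the kind of energy changes, the benzyl member's reaction energy shifts by +2.6 kcal/mol, the 3-methoxyphenyl member's by +0.8 kcal/mol; with its sign, the difference is +5.9 kcal/mol before and +4.1 kcal/mol after the change, 1.8 kcal/mol apart.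

For this class the count runs over 168 pairs, which draw on 147 reactions: a pair's difference changes by a median of 0.6 kcal/mol, against 1.5 kcal/mol for a reaction energy alone, both as sizes; in eight pairs out of ten the change is 1.1 kcal/mol or less; of 107 pairs with a lower member in electronic energy, that member is still the lower in free energy in 98, the other one in none, and the call is too close in 9; that count includes this pair.

For a pair of the class that was not counted, carry the difference in electronic energy over unchanged; eight times out of ten the difference in free energy lies within 1.1 kcal/mol of that; in 98 of the 107 ranked pairs the lower member stays the same; for a single reaction energy the median shift is 1.5 kcal/mol, two times the difference's 0.6 kcal/mol or more; agreement between the two settings is counted; the accuracy of the harmonic treatment is a separate matter.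

The rule, applied to this pair, misses by 1.8 kcal/mol, outside the 1.1 kcal/mol allowed; in electronic energy as in free energy, the lower reaction energy belongs to the benzyl member.

How often such an estimate holds was counted on some computed cases of the class; for further cases it may hold less often.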